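The bonds to be made in `[N-:5]=[N+:8]=[O:4].COC(C[C:1]#[CH:9])OC>>COC(C[c:1]1[o:4][n:8][n:5][cH:9]1)OC` are O4-C1 and N5-C9, and none has to be broken. As drawn, from left to right, this step is a 1,3-dipolar cycloaddition of nitrous oxide to an alkyne. Nitrous oxide, `[N-:5]=[N+:8]=[O:4]`, is a chain of three atoms: N5 at one end with a formal negative charge, N8 in the middle with a formal positive charge, and O4 at the other end. The alkyne, `COC(C[C:1]#[CH:9])OC`, is terminal: C9 carries the hydrogen of the triple bond, and C1, the inner alkyne carbon, carries a methylene group. That methylene group leads on to a carbon bearing two methoxy groups and one hydrogen. O4 joins C1, the carbon with the side chain, and N5 joins C9, the carbon with the hydrogen. At the saddle point the reacting atoms form a ring of five atoms. In the product, `COC(C[c:1]1[o:4][n:8][n:5][cH:9]1)OC`, the atoms C1, O4, N8, N5 and C9 make up a five-membered ring that carries no formal charge. O4-N8, drawn double in nitrous oxide, drops to a single bond, and C1-C9, drawn triple in the alkyne, drops to a double bond. Barriers are told in electronic energy, at B3LYP-D3(BJ)/def2-SVP; as its zero a barrier has the separated molecules; the geometries are those optimised in the gas phase, and a solvent model enters by single-point energies on them. The barrier of this step is 22.4 kcal/mol in the gas phase, 24.3 kcal/mol in a conductor-like polarizable continuum model of acetonitrile, and the shift is +1.9 kcal/mol. Taking the 99 counted steps of the class together, the median of the shifts is +1.7 kcal/mol, and +1.3 kcal/mol to +2.3 kcal/mol is the span of eight in ten; this step is one of the counted; it lies within that span. Where a further step of this class comes in, the estimate of the barrier in the conductor-like model of acetonitrile is the value in the gas phase plus 1.7 kcal/mol; that estimate has a margin of 0.6 kcal/mol (so far does the span reach from its median); such a margin leaves the continuum model's own error aside. Taking this step as the case, 22.4 kcal/mol plus 1.7 kcal/mol is 24.1 kcal/mol, beside 24.3 kcal/mol computed in the conductor-like model of acetonitrile, so that 0.2 kcal/mol lies between the two, inside the margin; without the 1.7 kcal/mol of the rule the gap is 1.9 kcal/mol.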